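Notes to self on `Clc1ccccc1/[CH:9]=[CH:8]/[CH2:5][O:2][CH:3]=[CH2:1]>>Clc1ccccc1[C@H:9]([CH2:1][CH:3]=[O:2])[CH:8]=[CH2:5]`. Start from what is drawn. C9 carries the ortho-chlorophenyl ring and is doubly bonded to C8. C8 is joined to the methylene C5, which hangs on O2. On the other side of O2 sits a vinyl group, C3 and the terminal C1. In the step C1-C9 forms and O2-C5 breaks. C3-O2 rises to a double bond, and C5-C8 rises to a double bond. C1-C3 drops to a single bond, and C8-C9 drops to a single bond. The product `C=C[C@@H](CC=O)c1ccccc1Cl` is an aldehyde with a terminal vinyl group, and the aryl ring now stands on a saturated carbon. The reacting atoms form a ring of six atoms at the transition state, in the boat shape.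

The forecaster reasoned that the boat should cost extra over a chair arrangement. It reasoned that the aryl ring's conjugation with the alkene would be given up as C9 turns tetrahedral, and that this should push the barrier up further. For the reaction energy, the forecaster expected a strong release from trading the enol ether for a carbonyl. It thought that the lost conjugation would trim that release.

Now the numbers, with the convention stated once: energies are given in electronic energy at ωB97M-V/def2-TZVP//B3LYP-D3(BJ)/def2-SVP in the gas phase, unless something else is named, and a barrier is counted from the reactant at its lowest located minimum. For this saddle point the calculation finds a barrier of 37.2 kcal/mol in electronic energy above the reactant at its lowest located minimum at ωB97M-V/def2-TZVP//B3LYP-D3(BJ)/def2-SVP in the gas phase. The blind forecast of 37.0 kcal/mol for the barrier in electronic energy above the reactant at its lowest located minimum at ωB97M-V/def2-TZVP//B3LYP-D3(BJ)/def2-SVP in the gas phase lies 0.2 kcal/mol under the calculated value and counts as a hit. On the energy balance of the two sides, the blind forecast of -20.0 kcal/mol for the reaction energy in electronic energy between the separate, relaxed molecules of the two sides at ωB97M-V/def2-TZVP//B3LYP-D3(BJ)/def2-SVP in the gas phase lies 5.0 kcal/mol under the calculated value.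

Now to the kind of energy. With vibrations at their ground level included, going from electronic energy to electronic energy with zero-point energy at B3LYP-D3(BJ)/def2-SVP in the gas phase lowers the barrier, counted from the reactant at its lowest located minimum, by 1.7 kcal/mol. One step on, going from electronic energy to enthalpy at B3LYP-D3(BJ)/def2-SVP in the gas phase lowers the barrier, counted from the reactant at its lowest located minimum, by 2.0 kcal/mol. The harmonic free-energy figure is a barrier of 36.6 kcal/mol in free energy (harmonic, 1 atm) above the reactant at its lowest located minimum at ωB97M-V/def2-TZVP//B3LYP-D3(BJ)/def2-SVP in the gas phase. Reminder on the Grimme treatment: each vibration's entropy is placed between that of a harmonic oscillator and that of a free rotor, nearer the rotor the softer the vibration, while zero-point energy and enthalpy stay harmonic. Treated that way, the same saddle point has a barrier of 36.2 kcal/mol in free energy (low modes after Grimme, 1 atm) above the reactant at its lowest located minimum at ωB97M-V/def2-TZVP//B3LYP-D3(BJ)/def2-SVP in the gas phase. Changing the standard state leaves a barrier of 36.2 kcal/mol in free energy (low modes after Grimme, 1 M) above the reactant at its lowest located minimum at ωB97M-V/def2-TZVP//B3LYP-D3(BJ)/def2-SVP in the gas phase.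

Finally, the starting point of the count. Counting from the other available zero, the same saddle point shows a barrier of 37.0 kcal/mol in electronic energy above the minimum at the reactant end of the path at ωB97M-V/def2-TZVP//B3LYP-D3(BJ)/def2-SVP in the gas phase.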